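Take nothing on trust, and begin with what is drawn at the reactant end of the path: `CO[C:6]1=[N:4][C@H:1](c2ccccc2Cl)[CH2:5]1`. Count the ring: C1, N4, C6 and C5, four atoms. C6 carries the methoxy group and is double-bonded to N4. C1 carries one hydrogen and the ortho-chlorophenyl ring. C5 is a methylene carbon, joined to C6 on one side and to C1 on the other. The step as drawn is `CO[C:6]1=[N:4][C@H:1](c2ccccc2Cl)[CH2:5]1>>CO[C:6](/[N:4]=[CH:1]\c1ccccc1Cl)=[CH2:5]`. As drawn, from left to right, this step is a four-electron ring opening of a 1-azetine.

Now compare the two sides atom by atom, and check each claim against the drawing. The ring is gone on the right, and the four atoms form an open chain: C5, C6, N4, C1. C5-C1 breaks. C5-C6 rises to a double bond. N4-C1 rises to a double bond. C6-N4 drops to a single bond. The methoxy group stays on C6, the aryl ring stays on C1, and no hydrogen changes its carbon. That is the whole of the drawn change, and a drawing says nothing about cost.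

Any figure needs its terms stated. One convention comes first: what follows is electronic energy at B3LYP-D3(BJ)/def2-SVP in the gas phase wherever nothing else is named, with each barrier counted from the minimum at the reactant end of the path. For the bonds, by bond order is meant the Wiberg bond order in the IAO basis.

Look at C5-C1, the one bond that breaks. What length and bond order does it show on the way up? At 26% of the stretch of the path in which the bonds change the electronic energy at B3LYP-D3(BJ)/def2-SVP in the gas phase is 30.4 kcal/mol above the minimum at the reactant end of the path, with C5-C1 at 2.01 Å (bond order 0.75).

How high is the pass itself? The calculation finds a barrier in electronic energy above the minimum at the reactant end of the path at B3LYP-D3(BJ)/def2-SVP in the gas phase that comes to 37.9 kcal/mol, and beside it stands a barrier in electronic energy above the minimum at the reactant end of the path at ωB97M-V/def2-TZVP//B3LYP-D3(BJ)/def2-SVP in the gas phase that comes to 43.4 kcal/mol.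

Where, then, does the transition state lie? The transition state lies at 47% of the stretch of the path in which the bonds change. Does the tally of the bond changes place it towards either end? Judged by how far the bond changes have come, the transition state is central. And the bond at issue, where does it stand midway through its change? C5-C1 reaches half of its change at 46% of the stretch of the path in which the bonds change. How many stages does the path have? The path runs in one stage.

Return to C5 and C1. How much bond between them is left further along? At 96% of the stretch of the path in which the bonds change the electronic energy at B3LYP-D3(BJ)/def2-SVP in the gas phase is 18.6 kcal/mol above the minimum at the reactant end of the path, with C5-C1 at 2.67 Å (bond order 0.10). At 96% of that stretch the path is not yet at its end: the energy there lies 11.8 kcal/mol above the minimum at the product end of the path. For the step as a whole, the calculation gives a reaction energy in electronic energy between the minima at the two ends of the path at B3LYP-D3(BJ)/def2-SVP in the gas phase that comes to 6.8 kcal/mol.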